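`C[O:6][CH:3](C)[N:9]=[C:4](N)N`

As drawn, the carbon C3 carries four different substituents: a methoxy group attached through O6, a methyl group, one hydrogen and the nitrogen N9. N9 bears no hydrogen and is joined by a double bond to C4, the carbon of a guanidine unit, whose two remaining bonds go to unsubstituted amino groups. C4 thus has three nitrogen neighbours and no oxygen, while C3 has one nitrogen and one oxygen neighbour. The reaction as drawn is `C[O:6][CH:3](C)[N:9]=[C:4](N)N>>C[O:6][C:4](N)(N)/[N:9]=[CH:3]\C`. A class means here the same pattern of bonds that form, break or change their order, between the same elements; its members are steps of two public data sets, computed anew.

One neutral, open-chain molecule stands on each side of the arrow, and no other species takes part. The step is an intramolecular shift of the methoxy group from C3 to C4, with N9 as the atom that links these two carbons throughout. O6 and its methyl group move as one unit, and the bond between them stays intact. Four bonds change among the reacting atoms. C4-O6 forms and C3-O6 breaks; C4-N9 drops to a single bond and C3-N9 rises to a double bond. At the saddle point, the reacting atoms C3, O6, C4 and N9 form a ring of four atoms. New in the product are the C4-O6 bond and the C3-N9 double bond: C4 now bears the methoxy group, both amino groups and N9, with four single bonds, and C3, still holding its methyl group and hydrogen, is the carbon of an imine. The two amino groups are bystanders in the list of changing bonds.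

Barriers from the minimum at the reactant end of the path, in electronic energy, in the gas phase, on geometries optimised at B3LYP-D3(BJ)/def2-SVP. At M06-2X/def2-TZVP this step's barrier is 67.0 kcal/mol, at ωB97M-V/def2-TZVP 63.5 kcal/mol: a move by -3.5 kcal/mol. For that change the class's median is -3.7 kcal/mol over 72 steps computed alike; eight of ten lie between -4.5 kcal/mol and -2.5 kcal/mol; this step lies inside that span. For a next step of this class computed alike: add the class's median to the barrier at M06-2X/def2-TZVP and allow for 1.2 kcal/mol: in eight of ten or more of these steps the sum lay that near the barrier at ωB97M-V/def2-TZVP. This step's own sum, 63.3 kcal/mol, misses its barrier at ωB97M-V/def2-TZVP by 0.2 kcal/mol: within the allowance; without the median added the miss is 3.5 kcal/mol; this step is itself among the 72 steps counted.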